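`O=[N+]([O-])c1ccc([N:8]=[N+:3]=[N-:6])cc1.CS(=O)(=O)[C:5]#[N:4]`

Look for two new bonds, N8-C5 and N6-N4, in this reaction as drawn: `O=[N+]([O-])c1ccc([N:8]=[N+:3]=[N-:6])cc1.CS(=O)(=O)[C:5]#[N:4]>>CS(=O)(=O)[c:5]1[n:8](-c2ccc([N+](=O)[O-])cc2)[n:3][n:6][n:4]1`. As drawn, from left to right, this step is a 1,3-dipolar cycloaddition of an organic azide to a cyano group.

What are you looking at on the left? The azide carries a chain of three nitrogens, N8, N3 and N6, with a positive formal charge on the central N3 and a negative one on the terminal N6. N8, the inner end of that chain, is bonded to a benzene ring, and a nitro group stands para to N8 on that ring. The other molecule is methanesulfonyl cyanide. Its cyano carbon C5 is triple-bonded to the terminal nitrogen N4 and single-bonded to a sulfur, which also bears two oxygens and a methyl group.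

And on the right? You see one molecule, a tetrazole. It holds a five-membered ring of four nitrogens and one carbon. Go round it and you meet C5, N8, N3, N6 and N4 in turn.

Which bonds are new? N8-C5 joins the inner azide nitrogen to the cyano carbon, and N6-N4 joins the two terminal nitrogens. Which bonds are gone? None: every link between atoms on the left is still there on the right. The triple bond C5-N4 now stands as a ring bond. The formal charges on N3 and N6 are gone. In the product, C5 carries the methylsulfonyl group and N8 carries the para-nitrophenyl ring.

One set of geometries, optimised at B3LYP-D3(BJ)/def2-SVP, serves both levels; a reaction energy is the difference between the separate, relaxed molecules of the two sides; the comparison is of electronic energies in the gas phase. This step's reaction energy is -28.5 kcal/mol at B3LYP/def2-SVP and -36.6 kcal/mol at B3LYP-D3(BJ)/def2-SVP: a shift of -8.1 kcal/mol. In this class, with 31 steps counted, shifts run from -8.5 kcal/mol to -5.7 kcal/mol in eight cases of ten, with a median of -6.8 kcal/mol; among those counted, this step lies inside that span. As to a further step of the class, the class's rule gives that step's reaction energy at B3LYP-D3(BJ)/def2-SVP as the one at B3LYP/def2-SVP less 6.8 kcal/mol, give or take 1.7 kcal/mol, as far as that span reaches from the median; it is the shift's spread that the margin measures: how near either level comes to the true value is another matter. Worked on this step, -28.5 kcal/mol less 6.8 kcal/mol makes -35.3 kcal/mol; at B3LYP-D3(BJ)/def2-SVP the calculation gives -36.6 kcal/mol, a gap of 1.3 kcal/mol, inside the margin; if the 6.8 kcal/mol is left out, the gap comes to 8.1 kcal/mol.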